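`C=C[N:7]=[N+:8]=[N-:9].COC(=O)[C:1]#[C:6]C(F)(F)F`

Notes to self on the vinyl azide plus alkyne cycloaddition. Bonds to be made: N7-C1 forms and N9-C6 forms. Those are the only two new bonds, and nothing is marked as breaking outright.

The partners are `C=C[N:7]=[N+:8]=[N-:9]` and `COC(=O)[C:1]#[C:6]C(F)(F)F`, and the product is `C=C[n:7]1[n:8][n:9][c:6](C(F)(F)F)[c:1]1C(=O)OC`. Reading the drawings: N7 is the azide nitrogen that carries the vinyl group, N8 is the middle nitrogen with the formal positive charge, N9 is the terminal nitrogen with the formal negative charge. On the alkyne, C1 carries the methyl ester group and C6 carries the trifluoromethyl group. So the vinyl-bearing nitrogen ends up next to the ester carbon, and the terminal nitrogen next to the carbon with the trifluoromethyl group. The product ring as drawn has five members: three nitrogens and the two former alkyne carbons. The C1-C6 triple bond of the alkyne is a ring bond in the product, and the formal charges on the azide are gone.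

Questions I want answered while walking the path. Where along the bond changes does the transition state lie? How long are the two new bonds there, and has one of them come further than the other? How high is the climb? Does the path run through in one go or in separate stages? Where does everything stand at the product end?

Conventions, so I do not mix things up later: the bond orders are of Wiberg's kind, in the IAO basis and the charges are IAO charges. Also, the level is B3LYP-D3(BJ)/def2-SVP in the gas phase and the energies are given in electronic energy, unless something else is named; a barrier is counted from the complex of the two partners.

Shape of the path to begin with: the path has a single stage. As for the location of the top, the transition state lies at 35% of the stretch of the path in which the bonds change, and judged by how far the bond changes have come, the transition state is early.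

Now look at the molecule right at that top, at the two nitrogen-carbon contacts on either side of the ring being closed. In the computed path, 35% into the stretch of the path in which the bonds change, the electronic energy at B3LYP-D3(BJ)/def2-SVP in the gas phase stands at 16.4 kcal/mol above the complex of the two partners; N7-C1 is 2.17 Å long (bond order 0.27), N9-C6 is 2.23 Å long (0.25). On the question of the two contacts relative to each other, at the transition state, N7-C1 and N9-C6 are about equally far along.

The climb itself comes out as a barrier of 16.4 kcal/mol in electronic energy above the complex of the two partners at B3LYP-D3(BJ)/def2-SVP in the gas phase. Single points on the same geometries yield a barrier of 20.2 kcal/mol in electronic energy above the complex of the two partners at ωB97M-V/def2-TZVP//B3LYP-D3(BJ)/def2-SVP in the gas phase.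

Past the top, what to watch is how far along the stretch each contact has to go until its bond order sits midway. For the ester side, N7-C1 reaches half of its change at 60% of the stretch of the path in which the bonds change. For the trifluoromethyl side, N9-C6 reaches half of its change at 61% of that stretch.

Last stop is the product end, where the thing to check is the ring: the lengths and bond orders of the two new ring bonds, and the energy relative to the start. There, 100% into the stretch of the path in which the bonds change, the electronic energy at B3LYP-D3(BJ)/def2-SVP in the gas phase stands at 47.7 kcal/mol below the complex of the two partners; N7-C1 is 1.47 Å long (bond order 1.15), N9-C6 is 1.38 Å long (1.30).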